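`C[C:8](C)=[C:6](C)C[C:9](=O)[OH:5]`

Two methyl groups sit on the alkene carbon C8. Its partner in the double bond, C6, carries one methyl group and a methylene carbon, and that methylene carbon links the alkene to the carboxyl carbon C9, which bears a carbonyl oxygen and the hydroxyl oxygen O5. The step as drawn is `C[C:8](C)=[C:6](C)C[C:9](=O)[OH:5]>>C[C:8](C)([OH:5])[C:6]1(C)C[C:9]1=O`. On the right-hand side the hydroxyl group sits on C8, next to its two methyl groups, and C6 has become part of a three-membered ring with the methylene carbon and C9, which keeps its carbonyl oxygen. The methylene carbon keeps both of its bonds, to C6 and to C9. O5 keeps its hydrogen, so one and the same hydroxyl group stands on C9 at the left and on C8 at the right. Two bonds form, C9-C6 and C8-O5. One bond breaks, C9-O5, and C6-C8 drops to a single bond. The reacting atoms C6, C9, O5 and C8 make up a ring of four atoms at the transition state.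

From these structures one would expect the alkene to make the opening move. The forecaster reasoned that C6 should reach toward the electrophilic carbonyl carbon C9, and it reasoned that any positive charge on the alkene would then sit on C8, stabilised by the methyl groups there. C9-C6 should therefore change before C9-O5. Only after that should O5 swing across from C9 to C8. C9-O5 would break and C8-O5 would form in this second phase, so the path was expected to divide into a carbon-carbon stage and an oxygen transfer stage. The forecaster judged that the single transition state would come late, with the carbon-carbon bonding largely done and the oxygen migration unfinished. The forecaster argued that the disfavoured four-centre array and the nascent three-membered ring would together set the height of the barrier. The forecaster thought that the product would be poor as well, since the acid would give up its conjugation and the alkene would be consumed.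

The calculation now takes up these questions along the path. Energies are given in electronic energy at B3LYP-D3(BJ)/def2-SVP in the gas phase, unless something else is named, and a barrier is counted from the minimum at the reactant end of the path. For the bonds, charges are IAO charges and bond orders are Wiberg bond orders in the IAO basis. Where does the transition state lie? The transition state comes at 47% of the stretch of the path in which the bonds change. At this saddle point the three bonds of the four-membered ring that form or break are the ones to read. At 47% of the stretch of the path in which the bonds change the electronic energy at B3LYP-D3(BJ)/def2-SVP in the gas phase is 81.2 kcal/mol above the minimum at the reactant end of the path, with C9-C6 at 1.66 Å (bond order 0.62), C8-O5 at 1.88 Å (0.44), C9-O5 at 1.67 Å (0.57). How high does the saddle point stand? The calculation gives a barrier of 81.2 kcal/mol in electronic energy above the minimum at the reactant end of the path at B3LYP-D3(BJ)/def2-SVP in the gas phase, beside a barrier of 81.1 kcal/mol in electronic energy above the minimum at the reactant end of the path at ωB97M-V/def2-TZVP//B3LYP-D3(BJ)/def2-SVP in the gas phase. On the height of the climb, the blind forecast of 58.0 kcal/mol for the barrier in electronic energy above the minimum at the reactant end of the path at B3LYP-D3(BJ)/def2-SVP in the gas phase came out 23.2 kcal/mol too low. For the place of the saddle point along the path, the blind forecast that the transition state would be late does not hold: judged by how far the bond changes have come, the transition state is central.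

Do the bonds change together or one after the other? C9-C6 is half changed at 38% of the stretch of the path in which the bonds change, C8-O5 is half changed at 49% of that stretch, and C9-O5 is half changed at 49% of that stretch. Along the path C8-O5 and C9-O5 change together, and C9-O5 and C8-O5 are about equally far along at the transition state. Regarding the sequence, the blind forecast that C9-C6 would change before C9-O5 along the path has the numbers leaning in its favour: they put C9-C6 ahead, though not by enough on every measure for a firm call. The forecast that the path would run in two stages does not hold: the path runs in one stage.

The same three bonds are the ones to read beyond the saddle point. At 76% of the stretch of the path in which the bonds change the electronic energy at B3LYP-D3(BJ)/def2-SVP in the gas phase is 64.9 kcal/mol above the minimum at the reactant end of the path, with C9-C6 at 1.52 Å (bond order 0.85), C8-O5 at 1.57 Å (0.82), C9-O5 at 1.92 Å (0.25). The point at 76% of that stretch is not the path's end: its energy stands 24.4 kcal/mol above the minimum at the product end of the path. The step as a whole carries a reaction energy of 40.5 kcal/mol in electronic energy between the minima at the two ends of the path at B3LYP-D3(BJ)/def2-SVP in the gas phase.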